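How many numbers can be quoted as the barrier of the step `Fc1ccc([N:2]=[N+:6]=[N-:3])cc1.N#CC[CH:8]=[CH2:5]>>N#CC[C@H:8]1[N:2](c2ccc(F)cc2)[N:6]=[N:3][CH2:5]1`, and what does each one count? On the azide, N2 bears the fluorophenyl ring, N6 is the central nitrogen with the formal positive charge, and N3 is the terminal nitrogen with the formal negative charge. On the alkene, C8 bears the cyanomethyl group and C5 is the unsubstituted methylene end. Two bonds form, N2-C8 and N3-C5, and these close a ring of N2, N6, N3, C5 and C8. C8-C5 drops to a single bond, and N2-N6 drops to a single bond.

As drawn, from left to right, this step is a 1,3-dipolar cycloaddition of an azide to an alkene.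

How high does the saddle point of this step lie? How does that height move with the kind of energy, with the level and with the medium? And where does the step end?

Unless something else is named, an energy here is an electronic energy at ωB97M-V/def2-TZVP on geometries from B3LYP-D3(BJ)/def2-SVP in the gas phase and a barrier is counted from the separated molecules. For this saddle point the calculation finds a barrier that comes to 18.0 kcal/mol above the separated molecules, in electronic energy at ωB97M-V/def2-TZVP//B3LYP-D3(BJ)/def2-SVP in the gas phase. Zero-point energy brings a barrier that comes to 19.2 kcal/mol above the separated molecules, in electronic energy with zero-point energy at ωB97M-V/def2-TZVP//B3LYP-D3(BJ)/def2-SVP in the gas phase. Enthalpy brings a barrier that comes to 18.6 kcal/mol above the separated molecules, in enthalpy at ωB97M-V/def2-TZVP//B3LYP-D3(BJ)/def2-SVP in the gas phase.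

The free energy of activation is the difference in Gibbs free energy between the saddle point and the separated reactants, at a stated temperature and standard state. Passing to free energy, the step shows a barrier that comes to 32.0 kcal/mol above the separated molecules, in free energy (harmonic, 1 atm) at ωB97M-V/def2-TZVP//B3LYP-D3(BJ)/def2-SVP in the gas phase. A separate treatment of the low modes gives a barrier that comes to 33.1 kcal/mol above the separated molecules, in free energy (low modes after Grimme, 1 atm) at ωB97M-V/def2-TZVP//B3LYP-D3(BJ)/def2-SVP in the gas phase. A change of standard state gives a barrier that comes to 30.1 kcal/mol above the separated molecules, in free energy (harmonic, 1 M) at ωB97M-V/def2-TZVP//B3LYP-D3(BJ)/def2-SVP in the gas phase. With both changes the step shows a barrier that comes to 31.2 kcal/mol above the separated molecules, in free energy (low modes after Grimme, 1 M) at ωB97M-V/def2-TZVP//B3LYP-D3(BJ)/def2-SVP in the gas phase.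

The geometries now stay fixed, and the level of theory is what varies. On the geometries optimised at B3LYP-D3(BJ)/def2-SVP, the saddle point's and those of the minima on both sides, the barrier in electronic energy above the separated molecules in the gas phase comes to 11.8 kcal/mol at B3LYP-D3(BJ)/def2-SVP, 20.4 kcal/mol at M06-2X/def2-TZVP, 16.8 kcal/mol at ωB97X-D/6-311+G(d,p), 20.0 kcal/mol at ωB97X-D/def2-TZVP and 18.0 kcal/mol at ωB97M-V/def2-TZVP. Set against the level of the geometries, from B3LYP-D3(BJ)/def2-SVP to M06-2X/def2-TZVP//B3LYP-D3(BJ)/def2-SVP the barrier, counted from the separated molecules, rises by 8.6 kcal/mol; both barriers are in electronic energy in the gas phase. In the same comparison, from B3LYP-D3(BJ)/def2-SVP to ωB97X-D/6-311+G(d,p)//B3LYP-D3(BJ)/def2-SVP the barrier, counted from the separated molecules, rises by 5.0 kcal/mol; both barriers are in electronic energy in the gas phase. Against the same reference, from B3LYP-D3(BJ)/def2-SVP to ωB97X-D/def2-TZVP//B3LYP-D3(BJ)/def2-SVP the barrier, counted from the separated molecules, rises by 8.2 kcal/mol; both barriers are in electronic energy in the gas phase.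

The medium is the last thing to vary, with two solvents and two continuum models for each. With the first solvent, going from the gas phase to a conductor-like polarizable continuum model of acetonitrile at B3LYP-D3(BJ)/def2-SVP, in electronic energy, raises the barrier, counted from the separated molecules, by 1.1 kcal/mol, and going from the gas phase to the SMD (solvation model based on density) continuum model of acetonitrile at B3LYP-D3(BJ)/def2-SVP, in electronic energy, moves the barrier, counted from the separated molecules, by 0.1 kcal/mol: the two values count as about the same. With the second solvent, going from the gas phase to a conductor-like polarizable continuum model of toluene at B3LYP-D3(BJ)/def2-SVP, in electronic energy, moves the barrier, counted from the separated molecules, by 0.7 kcal/mol: the two values count as about the same, and going from the gas phase to the SMD (solvation model based on density) continuum model of toluene at B3LYP-D3(BJ)/def2-SVP, in electronic energy, moves the barrier, counted from the separated molecules, by 0.1 kcal/mol: the two values count as about the same.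

The path ends in the ring `N#CC[C@@H]1CN=NN1c1ccc(F)cc1`. The step shows a reaction energy that comes to -20.1 kcal/mol between the minima at the two ends of the path, in electronic energy at B3LYP-D3(BJ)/def2-SVP in the gas phase. The step has a reaction energy that comes to -23.8 kcal/mol between the minima at the two ends of the path, in electronic energy at ωB97M-V/def2-TZVP//B3LYP-D3(BJ)/def2-SVP in the gas phase.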